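`C[c:8]1[n:4][n:7][cH:2][n:6][n:1]1.C[C:9](C)=[CH2:11]`

Two new bonds have to be made here, C8-C9 and C2-C11, and the drawing shows where they go: `C[c:8]1[n:4][n:7][cH:2][n:6][n:1]1.C[C:9](C)=[CH2:11]>>C[C@:8]12[N:4]=[N:7][C@H:2]([N:6]=[N:1]1)[CH2:11][C:9]2(C)C`. As drawn, from left to right, this step is a Diels-Alder reaction of an azine with an alkene. On the left stands a methyl tetrazine, a six-membered ring of four nitrogens and two carbons. Its partner is isobutene, a four-carbon alkene. In the tetrazine, C8 carries a methyl group and C2 a hydrogen, and two nitrogens separate these carbons on each side: N4 and N7 on one, N1 and N6 on the other. In the alkene, C9 carries two methyl groups, C11 carries two hydrogens, and the two atoms share the double bond. As drawn, the methyl-bearing ring carbon C8 joins the dimethyl carbon C9, and the hydrogen-bearing ring carbon C2 joins the methylene carbon C11. C9-C11 drops to a single bond. C8-N1, C8-N4, C2-N6 and C2-N7 each drop to a single bond, and N1-N6 and N4-N7 each rise to a double bond. The product on the right is a bicyclic compound with C8 and C2 as bridgeheads, linked by three bridges: one through N4 and N7, one through N1 and N6, and one through C9 and C11. By reaction energy is meant the difference between the separate, relaxed molecules of the two sides; all energies are electronic energies in the gas phase; both levels are run on one set of geometries, from B3LYP-D3(BJ)/def2-SVP. This step's reaction energy reads -19.8 kcal/mol at B3LYP-D3(BJ)/def2-SVP and -23.6 kcal/mol at ωB97M-V/def2-TZVP; the shift is -3.8 kcal/mol. For this class (586 counted steps), shifts run from -5.1 kcal/mol to -2.7 kcal/mol in eight cases of ten, with a median of -3.8 kcal/mol; this step, one of those counted, lies inside that span. On a further step of the class, the class's rule gives its reaction energy at ωB97M-V/def2-TZVP as the one at B3LYP-D3(BJ)/def2-SVP less 3.8 kcal/mol, usually to within 1.3 kcal/mol, as far as that span reaches from the median; the margin is on the shift between the two levels alone, not on how accurate either level is. Worked on this step, -19.8 kcal/mol less 3.8 kcal/mol makes -23.6 kcal/mol: the value at ωB97M-V/def2-TZVP, to the tenth.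

How often such an estimate holds was counted on some computed cases of the class; for further cases it may hold less often.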